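To the forecaster, the structures suggested a ring-shaped fragmentation in a single event. The starting material is `CC(C)C(C)OO`, written with its labels as `C[CH:6]([O:5][OH:9])[CH:7](C)C`. It carries a hydroperoxide group on C6, and C6 is also joined to C7, the central carbon of an isopropyl group. The products are `C/[CH:6]=[O+:5]/[O-:9]` and `C[CH2:7]C`. Reading one side against the other, the hydrogen H9 must leave the terminal oxygen O9 and arrive at C7. In the terms of the drawn structures, O9-H9 breaks, C7-H9 forms and C6-C7 breaks. The oxygen-oxygen link stays in place on both sides. The reacting atoms C7, C6, O5, O9 and H9 make up a ring of five atoms.

The forecaster reasoned that the exchange of bonds is a poor one in energy. It reasoned that a carbon-carbon bond and an oxygen-hydrogen bond are given up, and that only a carbon-hydrogen bond and a weak multiple bond between carbon and oxygen come back. The oxygen-bearing product was thought to be a species of high energy. The forecaster argued that the methyl groups on C7 and on C6 would ease the transition state somewhat, but it judged that they could not offset the cost of the fragmentation. The barrier was therefore expected to lie above the energy cost of the step itself. On the geometry, the forecaster reasoned that so costly a step should have a transition state that looks like the products. It pictured the hydrogen further on toward C7 than away from O9, and it expected the transition state to be late.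

The calculation can now be set beside this, starting with the geometry. The located saddle point has a single imaginary frequency of 1258i cm-1, and the path has a single stage. The distances found there are 1.32 Å for C7-H9 and 1.30 Å for O9-H9 and 2.28 Å for C6-C7 at the transition state. For reference, the calculation gives O9-H9 at 0.97 Å at the reactant end of the path and C6-C7 at 1.55 Å. The character of the imaginary mode can be read from the shares of the stretches: of the stretching of the three forming and breaking bonds in the imaginary mode, C7-H9 makes up 50%, and of the stretching of the three forming and breaking bonds in the imaginary mode, O9-H9 makes up 49%. The carbon-carbon stretch is the remaining contributor: of the stretching of the three forming and breaking bonds in the imaginary mode, C6-C7 makes up 1%.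

Distances alone leave open how far each bond has changed, and for this a definition is required: by bond order is meant the Wiberg bond order in the IAO basis, by charge the IAO charge, at B3LYP-D3(BJ)/def2-SVP. With that definition, C7-H9 stands at 52% of its change in bond order at the transition state, and O9-H9 stands at 56% of its change in bond order. For the pair of bonds to hydrogen, O9-H9 and C7-H9 are about equally far along at the transition state. For the carbon-carbon bond, C6-C7 stands at 65% of its change in bond order at the transition state. Averaged over the set, the three forming and breaking bonds have made 58% of their change in bond order on average, and the calculation assigns a synchronicity of 0.94 at the transition state. The charges at the two ends of the hydrogen transfer are a charge of -0.24 e on C7 at the transition state and a charge of -0.39 e on O9.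

The energies need a convention as well: barriers are counted from the minimum at the reactant end of the path; unless something else is named they are given in electronic energy, in the gas phase, at ωB97M-V/def2-TZVP//B3LYP-D3(BJ)/def2-SVP. The cost of the step as a whole comes out as a reaction energy of 45.4 kcal/mol in electronic energy between the minima at the two ends of the path at ωB97M-V/def2-TZVP//B3LYP-D3(BJ)/def2-SVP in the gas phase. For the height of the saddle point, on this one geometry the barrier in electronic energy above the minimum at the reactant end of the path in the gas phase comes to 66.2 kcal/mol at B3LYP-D3(BJ)/def2-SVP, 72.1 kcal/mol at M06-2X/def2-TZVP and 70.8 kcal/mol at ωB97M-V/def2-TZVP.

The individual verdicts remain, taken item by item. On the barrier: the blind forecast of 60.0 kcal/mol for the barrier in electronic energy above the minimum at the reactant end of the path at ωB97M-V/def2-TZVP//B3LYP-D3(BJ)/def2-SVP in the gas phase came out 10.8 kcal/mol too low. On the bond to carbon: the blind forecast of 1.35 Å for C7-H9 at the transition state came out 0.03 Å too long, which counts as a hit. On the bond to oxygen: the forecast of 1.25 Å for O9-H9 came out 0.05 Å too short, which counts as a hit. On the position of the saddle point along the path: the blind forecast that the transition state would be late does not hold: the transition state is central.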